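Exam question: which bonds change in the reaction `C1CC1[C:3]#[N+:4][O-:7].CN(C)/[CH:8]=[CH:1]/C#N>>CN(C)[C@@H:8]1[C:3](C2CC2)=[N:4][O:7][C@H:1]1C#N`, and how high is its barrier?

Two bonds have to be made, C3-C8 and O7-C1, and no bond has to be broken outright. C3-N4, triple in `[O-][N+]#CC1CC1`, drops to a double bond. C8-C1, double in `CN(C)/C=C/C#N`, drops to a single bond.

In the three-atom unit, C3 carries the cyclopropyl group and has N4 as its other neighbour, N4 bears the formal positive charge, and O7 bears the formal negative charge and has N4 as its one neighbour. In the alkene, C8 carries the dimethylamino group and C1 the cyano group, each carbon has one hydrogen, and the two groups stand on opposite sides of the double bond as drawn. The new bonds join C3 to the carbon with the dimethylamino group and O7 to the carbon with the cyano group.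

The product `CN(C)[C@@H:8]1[C:3](C2CC2)=[N:4][O:7][C@H:1]1C#N` holds a five-membered ring that runs O7, N4, C3, C8, C1 and back to O7. In it C3 has three neighbours: N4, C8 and the cyclopropyl group. O7 has two neighbours, N4 and C1, and the product bears no formal charges. C8 now carries nitrogen, C3, C1 and hydrogen, while C1 carries O7, C8, the cyano group and hydrogen, so each of these carbons is a stereocentre as drawn. No hydrogen moves, and the cyclopropyl, cyano and dimethylamino groups stay intact. C3-C8 and O7-C1 form in the same step, and at its saddle point the reacting atoms form a ring of five atoms: C3, N4, O7, C1 and C8.

How high is that saddle point?

No structure was relaxed in a solvent: each number there rests on single points at the gas-phase geometries and is set against the gas phase; energies are electronic, at B3LYP-D3(BJ)/def2-SVP, the barrier counted from the complex of the two partners; 0.5 kcal/mol or less counts as about the same. The calculation gives this step a barrier of 27.6 kcal/mol in the gas phase. In acetonitrile the conductor-like model lowers the barrier by 0.7 kcal/mol and SMD lowers it by 0.4 kcal/mol: the second counts as about the same as in the gas phase. In toluene the conductor-like model lowers the barrier by 0.2 kcal/mol and SMD raises it by 0.6 kcal/mol: the first counts as about the same as in the gas phase. In the conductor-like model the barrier comes out about the same in acetonitrile and in toluene: 0.5 kcal/mol apart. By charge is meant the IAO charge. The labelled atoms are C3, N4 and O7 of the three-atom unit and C8 and C1 of the alkene, and at them C3-C8 and O7-C1 form, C3-N4 drops to a double bond and C8-C1 drops to a single bond. The labelled atoms bear 0.31 e less charge, whatever its sign, at the transition state than at the reactant end of the path. Take 100 steps computed alike whose labelled atoms bear over 0.10 e less charge, signs aside, at the transition state: acetonitrile in the conductor-like model lowers the barrier in 31 of them, leaves it about the same in 38 and raises it in 31; this step is among the 31 with the lower barrier; in SMD acetonitrile leaves this step's barrier about the same.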